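I look at `C[N:4](C[CH:1]=[CH2:5])[C:8](=O)O` and `C[N:4]1C[CH:1]1[CH2:5][C:8](=O)O` with the forecaster's eyes. The forecaster thought at once that nothing in these structures would make the step easy.

Let me fix the bonds for myself. In the reactant N4 carries a methyl group, an allyl group and the carboxyl carbon C8. In the product N4 sits in a ring of three atoms, and C8 hangs on C5. So C8-C5 forms. N4-C1 forms. N4-C8 breaks. C1-C5 drops to a single bond. The four reacting atoms make a ring of four at the saddle point.

Now the forecaster's reasoning. The forecaster reasoned that the lone pair on nitrogen would have to be withdrawn from the carboxyl group in order to attack the inner alkene carbon. It reasoned that the stabilisation of the carbamic acid would be given up in doing so. The forecaster pictured the alkene bending back toward nitrogen, and it expected that to cost energy already at the saddle point. The forecaster held that neither the methyl group nor the hydroxyl group would help the developing bonds. Three bonds changing at once, with no electronic push, should in its view carry a very high barrier. The forecaster judged that the product would lie well above the reactant. From that it inferred that the transition state should look like the product, with both new bonds fairly advanced. Of the two new bonds, it guessed that the one from nitrogen would be the shorter.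

I move on to the calculation, geometry first. The calculation gives lengths of 1.84 Å for C8-C5 and 1.86 Å for N4-C1 and 1.55 Å for N4-C8 at the transition state. I set the two bonds at nitrogen side by side: N4-C1 at the transition state, 1.86 Å, is longer than N4-C8, 1.55 Å.

How far has each bond come? A convention is needed here: bond orders are Wiberg bond orders in the IAO basis and charges are IAO charges, at B3LYP-D3(BJ)/def2-SVP on the data set's geometries. On the new carbon-carbon bond, C8-C5 has made 58% of its change in bond order at the transition state. On the ring closure, N4-C1 has made 48% of its change in bond order. On the bond that breaks, N4-C8 has made 33% of its change in bond order. The calculation says of the pair at C8 that at the transition state, N4-C8 is less advanced than C8-C5. The old double bond appears as C1-C5 with a bond order of 1.25 at the transition state. As an overall figure, the three forming and breaking bonds have made 46% of their change in bond order on average, and the calculation gives a synchronicity of 0.86 at the transition state.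

Where does the charge sit? The calculation puts 0.53 e on C8 at the transition state and -0.38 e on C5.

Now the energies. The convention: unless something else is named, an energy here is an electronic energy at B3LYP-D3/TZVP in the gas phase, and a barrier is counted from the reactant as the data set optimised it on its own. The energies are the RGD1 data set's own, at B3LYP-D3/TZVP; the set assigned the saddle point to this reaction with a trained classifier and reports no path followed from it at a DFT level; bond orders and charges are ours, at B3LYP-D3(BJ)/def2-SVP on the data set's geometries. The calculation gives a barrier of 75.1 kcal/mol in electronic energy at B3LYP-D3/TZVP in the gas phase (above the reactant as the data set optimised it on its own). For the two sides it gives a reaction energy of 19.5 kcal/mol in electronic energy at B3LYP-D3/TZVP in the gas phase (between the molecules of the two sides, each as the data set optimised it on its own). For the way back it gives a reverse barrier of 55.6 kcal/mol in electronic energy at B3LYP-D3/TZVP in the gas phase (above the product as the data set optimised it on its own).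

I go through the guesses one at a time. On the height: the blind forecast of 55.0 kcal/mol for the barrier in electronic energy at B3LYP-D3/TZVP in the gas phase (above the reactant as the data set optimised it on its own) came out 20.1 kcal/mol too low. On the carbon-carbon distance: the blind forecast of 2.15 Å for C8-C5 at the transition state came out 0.31 Å too long. On the distance from nitrogen: the forecast of 2.05 Å for N4-C1 came out 0.19 Å too long. On the look of the saddle point: the blind forecast that the transition state would be late does not hold: the saddle point is central.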